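Start with the groups on the reacting atoms, all of them there for you to read in `CC(=O)[N-:5]/[N+:2](C)=[N:4]/C.C1CC1[CH:7]=[CH2:9]>>CC(=O)[N:5]1[N:2](C)[N:4](C)[C@@H:7](C2CC2)[CH2:9]1`. As drawn, from left to right, this step is a 1,3-dipolar cycloaddition of an azimine to an alkene. What sits on the azimine, then? Its chain runs N5, N2, N4. N5 carries an acetyl group, so a carbonyl carbon stands right next to that nitrogen, and the formal negative charge is drawn on N5. N2, the middle atom, carries a methyl group and the formal positive charge. N4 carries a methyl group as well and is joined to N2 by a double bond. And the alkene? C7 bears one hydrogen and a cyclopropyl group, a three-membered carbon ring that stays intact in the drawn product, and C9 is a methylene end with two hydrogens. So you have a substituent on each end of the azimine chain and on one alkene carbon.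

Which atom meets which? The labels pair N4 with C7 and N5 with C9. N4-C7 forms and N5-C9 forms, so two new bonds join the two molecules. The methyl-bearing end of the chain meets the carbon with the cyclopropyl group, and the acetyl-bearing end meets the methylene end. What becomes of the double bonds? N4-N2 drops to a single bond, and C7-C9 drops to a single bond. The product is a neutral five-membered ring of three nitrogens and two carbons. In it N5 bears the acetyl group, N2 and N4 bear one methyl group each, and C7, drawn with a defined configuration, bears its hydrogen and the cyclopropyl group.

The geometries come from B3LYP-D3(BJ)/def2-SVP; the barriers, electronic energies in the gas phase, count from the separated molecules. At B3LYP-D3(BJ)/def2-SVP this step's barrier is 2.1 kcal/mol, at ωB97M-V/def2-TZVP 9.1 kcal/mol: a move by +7.0 kcal/mol. That move has a median of +7.6 kcal/mol in its class (154 steps computed alike) and runs from +5.4 kcal/mol to +9.5 kcal/mol in eight of ten: this step lies inside that span. Add the class's median to a barrier at B3LYP-D3(BJ)/def2-SVP: in eight of ten or more of these steps the sum lay within 2.2 kcal/mol of the barrier at ωB97M-V/def2-TZVP; on a next step of the class allow for as much. Held against this step: the sum, 9.7 kcal/mol, lies 0.6 kcal/mol from the barrier at ωB97M-V/def2-TZVP, 9.1 kcal/mol: inside the allowance.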